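`C[S:5]CC1OCCO1.C[CH2:8][Cl:6]`

I start with what is drawn. S5 carries a methyl group and a methylene group. That methylene ends on a ring carbon flanked by two oxygen atoms. The ring is five-membered. C8 is a methylene carbon with a methyl group on one side and Cl6 on the other.

The step as drawn is `C[S:5]CC1OCCO1.C[CH2:8][Cl:6]>>C[S@+:5](CC1OCCO1)[CH2:8]C.[Cl-:6]`.

As drawn, from left to right, this step is a bimolecular alkylation of a sulfide by an alkyl halide to a sulfonium salt.

I fix on two bonds. S5-C8 forms. C8-Cl6 breaks. A neutral pair goes in, and a sulfur cation and a chloride anion come out.

Next I ask what the forecaster reasoned from these structures. The forecaster reasoned that sulfur should suit a saturated carbon. It reasoned that sulfur would be a middling nucleophile toward a primary alkyl chloride. The forecaster judged chloride a mediocre leaving group. The ring oxygens should draw a little electron density away from sulfur. The forecaster expected a barrier typical of sulfide alkylations with alkyl chlorides.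

The end of the step is a separate question. The forecaster reasoned that the polar medium would stabilise both ions. It reasoned that the new sulfur-carbon bond would be weaker than the carbon-chlorine bond lost. Chloride solvation should compensate only in part. The forecaster expected a step that ends uphill.

Now I need a number. Unless something else is named, an energy here is an electronic energy at ωB97M-V/def2-TZVP on geometries from B3LYP-D3(BJ)/ma-def2-SVP (with p functions on hydrogen) in a conductor-like polarizable continuum model of acetonitrile, and a barrier is counted from the separated molecules; the geometries were optimised in that medium too. The climb to the saddle point comes out as a 21.7 kcal/mol barrier in electronic energy above the separated molecules at ωB97M-V/def2-TZVP//B3LYP-D3(BJ)/ma-def2-SVP (with p functions on hydrogen) in a conductor-like polarizable continuum model of acetonitrile. The blind forecast of 26.0 kcal/mol for the barrier in electronic energy above the separated molecules at ωB97M-V/def2-TZVP//B3LYP-D3(BJ)/ma-def2-SVP (with p functions on hydrogen) in a conductor-like polarizable continuum model of acetonitrile lies 4.3 kcal/mol over the calculated value.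

I take that as my reference and vary one thing at a time. Zero-point energy comes in next, and I write down a 21.6 kcal/mol barrier in electronic energy with zero-point energy above the separated molecules at ωB97M-V/def2-TZVP//B3LYP-D3(BJ)/ma-def2-SVP (with p functions on hydrogen) in a conductor-like polarizable continuum model of acetonitrile. Enthalpy is the next kind, and here I have a 22.1 kcal/mol barrier in enthalpy above the separated molecules at ωB97M-V/def2-TZVP//B3LYP-D3(BJ)/ma-def2-SVP (with p functions on hydrogen) in a conductor-like polarizable continuum model of acetonitrile. Free energy follows, and the calculation has a 32.5 kcal/mol barrier in free energy (harmonic, 1 atm) above the separated molecules at ωB97M-V/def2-TZVP//B3LYP-D3(BJ)/ma-def2-SVP (with p functions on hydrogen) in a conductor-like polarizable continuum model of acetonitrile.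

The low modes need a decision. The treatment after Grimme gives each vibration an entropy between that of a harmonic oscillator and that of a free rotor, the softer the vibration the closer to the rotor, while zero-point energy and enthalpy stay harmonic. With that treatment I arrive at a 33.6 kcal/mol barrier in free energy (low modes after Grimme, 1 atm) above the separated molecules at ωB97M-V/def2-TZVP//B3LYP-D3(BJ)/ma-def2-SVP (with p functions on hydrogen) in a conductor-like polarizable continuum model of acetonitrile.

The standard state remains. I note a 30.6 kcal/mol barrier in free energy (harmonic, 1 M) above the separated molecules at ωB97M-V/def2-TZVP//B3LYP-D3(BJ)/ma-def2-SVP (with p functions on hydrogen) in a conductor-like polarizable continuum model of acetonitrile. The low-mode version stands at a 31.7 kcal/mol barrier in free energy (low modes after Grimme, 1 M) above the separated molecules at ωB97M-V/def2-TZVP//B3LYP-D3(BJ)/ma-def2-SVP (with p functions on hydrogen) in a conductor-like polarizable continuum model of acetonitrile.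

Now I hold the geometries still and vary the functional. On the geometries optimised at B3LYP-D3(BJ)/ma-def2-SVP (with p functions on hydrogen), the saddle point's and those of the minima on both sides, the barrier in electronic energy above the separated molecules in a conductor-like polarizable continuum model of acetonitrile comes to 13.5 kcal/mol at B3LYP-D3(BJ)/ma-def2-SVP (with p functions on hydrogen), 15.8 kcal/mol at B3LYP-D3(BJ)/def2-TZVP, 19.8 kcal/mol at PBE0-D3(BJ)/def2-TZVP, 22.2 kcal/mol at ωB97X-D/def2-TZVP and 21.7 kcal/mol at ωB97M-V/def2-TZVP.

The medium comes last. Going from the gas phase to a conductor-like polarizable continuum model of acetonitrile at B3LYP-D3(BJ)/ma-def2-SVP (with p functions on hydrogen), both on the geometries optimised in a conductor-like polarizable continuum model of acetonitrile, in electronic energy, lowers the barrier, counted from the separated molecules, by 7.0 kcal/mol. I try the other two media in the same way. Going from the gas phase to a conductor-like polarizable continuum model of dichloromethane at B3LYP-D3(BJ)/ma-def2-SVP (with p functions on hydrogen), both on the geometries optimised in a conductor-like polarizable continuum model of acetonitrile, in electronic energy, lowers the barrier, counted from the separated molecules, by 6.2 kcal/mol. Going from the gas phase to a conductor-like polarizable continuum model of water at B3LYP-D3(BJ)/ma-def2-SVP (with p functions on hydrogen), both on the geometries optimised in a conductor-like polarizable continuum model of acetonitrile, in electronic energy, lowers the barrier, counted from the separated molecules, by 7.2 kcal/mol.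

Where does the step lead? The path closes with a reaction energy of -4.5 kcal/mol in electronic energy between the minima at the two ends of the path at B3LYP-D3(BJ)/ma-def2-SVP (with p functions on hydrogen) in a conductor-like polarizable continuum model of acetonitrile. I also have a reaction energy of -1.1 kcal/mol in electronic energy between the minima at the two ends of the path at ωB97M-V/def2-TZVP//B3LYP-D3(BJ)/ma-def2-SVP (with p functions on hydrogen) in a conductor-like polarizable continuum model of acetonitrile. The calculation reports a reaction energy of -0.6 kcal/mol in electronic energy between the separate, relaxed molecules of the two sides at ωB97M-V/def2-TZVP//B3LYP-D3(BJ)/ma-def2-SVP (with p functions on hydrogen) in a conductor-like polarizable continuum model of acetonitrile. The blind forecast of 6.0 kcal/mol for the reaction energy in electronic energy between the separate, relaxed molecules of the two sides at ωB97M-V/def2-TZVP//B3LYP-D3(BJ)/ma-def2-SVP (with p functions on hydrogen) in a conductor-like polarizable continuum model of acetonitrile lies 6.6 kcal/mol over the calculated value.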